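As drawn, `Fc1ccc([C@H:2]([CH2:4][CH:6]=[CH2:8])[CH:1]=[CH2:9])cc1` is a chain of six reacting carbons in which C2 carries the fluorinated aryl ring along with a vinyl group, C1 and C9, and an allyl group, C4, C6 and C8. The terminal methylene carbons C8 and C9 are not bonded to each other. To reach `Fc1ccc(/[CH:2]=[CH:1]\[CH2:9][CH2:8][CH:6]=[CH2:4])cc1`, C8-C9 forms and C4-C2 breaks. The drawn double bonds move as well: C1-C9 and C6-C8 drop to single bonds, C4-C6 becomes double, and C2-C1 rises to a double bond next to the aryl ring, with ring and chain cis across it. The reacting atoms form a ring of six atoms at the transition state, in a chair shape.

The forecaster reasoned that the aryl group on C2 would stabilise radical character developing at that carbon and should bring the barrier under that of an unsubstituted diene. It reasoned that the cis product would require the aryl group to take the pseudo-axial place of the chair, and that this should give back a part of that gain. For the reaction energy, the forecaster expected conjugation of the new double bond with the ring to be the driving force. It thought that the cis arrangement would twist the ring out of conjugation somewhat, so that the release of energy should be limited.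

A convention is needed at this point: what follows is electronic energy at ωB97M-V/def2-TZVP on geometries from B3LYP-D3(BJ)/def2-SVP in the gas phase wherever nothing else is named, with each barrier counted from the reactant at its lowest located minimum. For the climb to the saddle point the calculation finds a barrier in electronic energy above the reactant at its lowest located minimum at ωB97M-V/def2-TZVP//B3LYP-D3(BJ)/def2-SVP in the gas phase that comes to 39.3 kcal/mol. The blind forecast of 31.5 kcal/mol for the barrier in electronic energy above the reactant at its lowest located minimum at ωB97M-V/def2-TZVP//B3LYP-D3(BJ)/def2-SVP in the gas phase lies 7.8 kcal/mol under the calculated value. The two sides of the equation are separated by a reaction energy of -2.1 kcal/mol in electronic energy between the separate, relaxed molecules of the two sides at ωB97M-V/def2-TZVP//B3LYP-D3(BJ)/def2-SVP in the gas phase. On this quantity, the blind forecast of -3.5 kcal/mol for the reaction energy in electronic energy between the separate, relaxed molecules of the two sides at ωB97M-V/def2-TZVP//B3LYP-D3(BJ)/def2-SVP in the gas phase lies 1.4 kcal/mol under the calculated value and counts as a hit.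

The same saddle point can be quoted in other kinds of energy. With the vibrational ground state included, going from electronic energy to electronic energy with zero-point energy at B3LYP-D3(BJ)/def2-SVP in the gas phase moves the barrier, counted from the reactant at its lowest located minimum, by 0.5 kcal/mol, which counts as about the same. The enthalpy of activation is the difference in heat content between saddle point and reactant, thermal terms included. Here going from electronic energy to enthalpy at B3LYP-D3(BJ)/def2-SVP in the gas phase lowers the barrier, counted from the reactant at its lowest located minimum, by 1.3 kcal/mol. Next, going from electronic energy to free energy (harmonic, 1 atm) at B3LYP-D3(BJ)/def2-SVP in the gas phase raises the barrier, counted from the reactant at its lowest located minimum, by 1.1 kcal/mol. With the other treatment of the low modes, going from electronic energy to free energy (low modes after Grimme, 1 atm) at B3LYP-D3(BJ)/def2-SVP in the gas phase moves the barrier, counted from the reactant at its lowest located minimum, by 0.6 kcal/mol, which counts as about the same. At the other standard state the optimised structures yield a barrier in free energy (harmonic, 1 M) above the reactant at its lowest located minimum at ωB97M-V/def2-TZVP//B3LYP-D3(BJ)/def2-SVP in the gas phase that comes to 40.4 kcal/mol.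

Last comes the level of theory: with the saddle point and the minima on both sides kept as optimised at B3LYP-D3(BJ)/def2-SVP, the barrier in electronic energy above the reactant at its lowest located minimum in the gas phase comes to 31.7 kcal/mol at B3LYP-D3(BJ)/def2-SVP, 31.0 kcal/mol at B3LYP-D3(BJ)/6-31G(d), 32.0 kcal/mol at B3LYP-D3(BJ)/def2-TZVP, 33.6 kcal/mol at PBE0-D3(BJ)/def2-TZVP and 39.3 kcal/mol at ωB97M-V/def2-TZVP. Against the geometry's own level, in electronic energy in the gas phase, the change from B3LYP-D3(BJ)/def2-SVP to PBE0-D3(BJ)/def2-TZVP//B3LYP-D3(BJ)/def2-SVP raises the barrier, counted from the reactant at its lowest located minimum, by 1.9 kcal/mol.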